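The reactant `[CH3:9]/[C:4](N)=[CH:3]\[NH:1]N` is a short chain. C4 carries an amino group and a methyl group, whose carbon is C9. C4 is drawn with a double bond to C3, and C3 is bonded to N1. N1 bears the hydrogen H1 and a further amino group. H9 is one of the hydrogens on C9.

Which bonds must change? The products are `[CH2:9]=[C:4](N)/[CH:3]=[N:1]/N` and `[H][H]`. N1-H1 breaks and C9-H9 breaks. H1-H9 forms. In the chain, C9-C4 rises to a double bond, C4-C3 drops to a single bond, and N1-C3 rises to a double bond. The reacting atoms H1, N1, C3, C4, C9 and H9 make up a ring of six atoms at the transition state.

What would one expect from the structures alone? The forecaster reasoned that the two hydrogens would have to come close to each other while their parent bonds were still largely intact, and it reasoned that the barrier should therefore be costly. The forecaster thought that the two amino groups would help only a little against that cost. The forecaster mistook the methyl carbon-hydrogen bond for the weaker of the two breaking bonds, which in this ene-hydrazine is N1-H1, so it expected C9-H9 to stretch before H1-H9 closes. The forecaster argued that bond breaking would dominate, so it expected a late transition state. It expected one smooth stage with one barrier.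

Two conventions are needed for the walk along the path. For the energies, unless something else is named, an energy here is an electronic energy at B3LYP-D3(BJ)/def2-SVP in the gas phase, and a barrier is counted from the minimum at the reactant end of the path. For the bonds, bond orders are Wiberg bond orders in the IAO basis.

Where do the three bonds to hydrogen stand near the reactant end? In the calculation, at 6% of the stretch of the path in which the bonds change the electronic energy at B3LYP-D3(BJ)/def2-SVP in the gas phase is 25.0 kcal/mol above the minimum at the reactant end of the path, with H1-H9 at 1.44 Å (bond order 0.06), C9-H9 at 1.23 Å (0.86), N1-H1 at 1.12 Å (0.83).

The next thing to look at is the distance between the two hydrogens against the two bonds that hold them, at a point beyond the top. There, at 49% of that stretch the energy is 50.9 kcal/mol, with H1-H9 at 0.90 Å (bond order 0.63), C9-H9 at 1.64 Å (0.27), N1-H1 at 1.58 Å (0.26).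

How high is the top? The calculation gives a barrier of 52.3 kcal/mol in electronic energy above the minimum at the reactant end of the path at B3LYP-D3(BJ)/def2-SVP in the gas phase. With the second functional on the same geometry it gives a barrier of 61.1 kcal/mol in electronic energy above the minimum at the reactant end of the path at ωB97M-V/def2-TZVP//B3LYP-D3(BJ)/def2-SVP in the gas phase. On the height, the blind forecast of 72.0 kcal/mol for the barrier in electronic energy above the minimum at the reactant end of the path at B3LYP-D3(BJ)/def2-SVP in the gas phase came out 19.7 kcal/mol too high.

Where does the top lie on the path? By the calculation, the transition state lies at 39% of the stretch of the path in which the bonds change. On its position, the blind forecast that the transition state would be late does not hold: judged by how far the bond changes have come, the transition state is central.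

Do the two breaking bonds go one by one? The calculation finds that along the path C9-H9 and N1-H1 change together. On the sequence, the blind forecast that C9-H9 would change before H1-H9 along the path has the numbers leaning for it: they put C9-H9 ahead in bond order change, though not by enough on every measure for a firm call.

How many stages does the path have? On this count, the forecast that the path would run in one stage holds: the path has a single stage.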